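At the reactant end of the path, every bond of the two partners is intact. The step as drawn is `C/[CH:3]=[CH:5]/OC(F)(F)F.N#Cc1cccc([C:8](=[O:9])[O:2][OH:6])c1>>C[C@H:3]1[C@H:5](OC(F)(F)F)[O:6]1.N#Cc1cccc([C:8]([OH:9])=[O:2])c1`. As drawn, from left to right, this step is an epoxidation of an alkene by a peracid (the Prilezhaev reaction). In one partner, C3 bears the methyl group, C5 bears the trifluoromethoxy group, and a double bond joins the two carbons. In the other, an aromatic ring carries a cyano group and C8; C8 holds the carbonyl oxygen O9 and is bonded to O2, which is bonded to O6, which bears H6.

O6 is the atom that changes partners: on the left it is bonded to O2 and H6, on the right to C3 and C5. H6 passes from O6 to O9. Three bonds form, namely C3-O6, C5-O6 and H6-O9, and two break, namely O6-H6 and O6-O2. C3-C5 drops to a single bond, O2-C8 rises to a double bond, and C8-O9 drops to a single bond. The right side of the drawing holds a three-membered ring with one oxygen, next to a carboxylic acid. The methyl, trifluoromethoxy and cyano groups are drawn alike on both sides. What the drawing leaves open is the height of the climb and the sequence of these changes.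

What follows is electronic energy at B3LYP-D3(BJ)/def2-SVP in the gas phase wherever nothing else is named, with each barrier counted from the complex of the two partners. Bond orders are Wiberg bond orders in the IAO basis. On the calculated path, the atoms to look at are O6 and its neighbours C3, C5, O2 and H6. Once 5% of the stretch of the path in which the bonds change lies behind, the electronic energy at B3LYP-D3(BJ)/def2-SVP in the gas phase has come to 11.4 kcal/mol above the complex of the two partners; C3-O6 measures 2.36 Å (bond order 0.06), C5-O6 measures 2.47 Å (0.05), H6-O9 measures 1.71 Å (0.11), O6-H6 measures 0.99 Å (0.75), O6-O2 measures 1.51 Å (0.89).

Where does the transition state lie? The transition state is reached at 36% of the stretch of the path in which the bonds change. How high does it stand? The computed climb comes out as a barrier of 19.1 kcal/mol above the complex of the two partners, in electronic energy at B3LYP-D3(BJ)/def2-SVP in the gas phase. Beside it, the calculation gives a barrier of 27.2 kcal/mol above the complex of the two partners, in electronic energy at ωB97M-V/def2-TZVP//B3LYP-D3(BJ)/def2-SVP in the gas phase. How far have the forming and breaking bonds come at that point? The several forming and breaking bonds have made 26% of their change in bond order at the transition state, on average: by that measure (under 40% early, over 60% late) it is early; where it lies on the way, in per cent of the stretch, is another measure.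

Do the bonds change together or one after the other? Along the path O6-H6 lags behind O6-O2, and along the path H6-O9 lags behind C3-O6. Where do O6-O2, C3-O6 and C5-O6 reach the middle of their change? O6-O2 has made half of its change by 38% of the stretch of the path in which the bonds change; C3-O6 has made half of its change by 47% of that stretch; C5-O6 has made half of its change by 63% of that stretch. At H6, along the path H6-O9 and O6-H6 change together. Along the path the bonds change in one stage.

The bonds to look at next are O6-O2 and O6-H6. Once 73% of the stretch of the path in which the bonds change lies behind, the electronic energy at B3LYP-D3(BJ)/def2-SVP in the gas phase has come to 3.8 kcal/mol above the complex of the two partners; C3-O6 measures 1.64 Å (bond order 0.74), C5-O6 measures 1.86 Å (0.55), H6-O9 measures 1.48 Å (0.28), O6-H6 measures 1.11 Å (0.57), O6-O2 measures 2.16 Å (0.11). From the point at 73% of that stretch the energy has 60.8 kcal/mol yet to fall to the minimum at the product end of the path. For the step as a whole, the calculation gives a -57.0 kcal/mol reaction energy between the minima at the two ends of the path, in electronic energy at B3LYP-D3(BJ)/def2-SVP in the gas phase.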